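What barrier does the step `O[C@H:4]1[CH2:8][C@H:9]1O>>O/[CH:4]=[CH:8]\[CH2:9]O` have, and which bonds change in it? In this step a carbon-hydrogen bond forms, a carbon-carbon bond breaks, a carbon-hydrogen bond breaks and a carbon-carbon single bond becomes a double bond; the steps of its class, steps that start from one molecule, taken from two public data sets and computed anew, all share this pattern of bonds between the same elements. Membership goes by the changing bonds and by which of them share an atom, not by what else the molecule bears; the largest member has 10 non-hydrogen atoms.

To be made is C9-H8, to be broken are C8-H8 and C4-C9, and C4-C8 rises to a double bond. The reactant is a cyclopropane with the ring carbons C4, C8 and C9. C4 and C9 each bear one hydroxyl group and one hydrogen, and C8 is the methylene carbon of the ring, carrying H8 and a second hydrogen. The bond C4-C9 joins the two carbons that bear oxygen, and its loss opens the ring. H8 passes from C8 to C9, the ring neighbour of C8. At the saddle point the reacting atoms C4, C8, C9 and H8 form a ring of four atoms. The product is an open chain of three carbons in the sequence C4, C8, C9, with the double bond between C4 and C8 drawn with the hydroxyl group of C4 and the carbon C9 cis across it. C4 now bears its hydroxyl group and one hydrogen as an enol carbon, C8 bears one hydrogen, and C9 bears its hydroxyl group and two hydrogens, one of them the former H8.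

Both barriers are electronic energies in the gas phase, counted from the minimum at the reactant end of the path, on geometries from B3LYP-D3(BJ)/def2-SVP. 65.5 kcal/mol at B3LYP-D3(BJ)/def2-SVP, 63.4 kcal/mol at ωB97M-V/def2-TZVP: this step's barrier moves by -2.1 kcal/mol between the two. Of its class 309 steps are computed alike: for them that move has a median of +2.7 kcal/mol, and eight of ten lie between +0.1 kcal/mol and +5.4 kcal/mol: this step lies under the lower end of that span. A next step of this class computed alike: its barrier at B3LYP-D3(BJ)/def2-SVP plus the class's median, give or take 2.7 kcal/mol, is what to expect at ωB97M-V/def2-TZVP: it held in eight of ten or more of these steps. If nothing is added, this step's barrier at B3LYP-D3(BJ)/def2-SVP is 2.1 kcal/mol off the one at ωB97M-V/def2-TZVP; the sum with the median, 68.2 kcal/mol, is 4.8 kcal/mol off, outside the allowance; for this one step adding the median widens the miss. This step is one of the 309 steps counted.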